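Two bonds have to be made in `COC/[CH:4]=[CH:6]/[CH:8]=[CH:9]/C.FC(F)C[CH:5]=[O:7]>>COC[C@H:4]1[CH:6]=[CH:8][C@@H:9](C)[C@H:5](CC(F)F)[O:7]1`, namely C9-C5 and C4-O7. No bond is lost outright. C5-O7 drops to a single bond, C6-C4 and C9-C8 each drop to a single bond, and C8-C6 rises to a double bond. In the product, O7, C4, C6, C8, C9 and C5 make up a ring of six atoms. C4 carries the methoxymethyl group, C9 a methyl group and C5 a difluoroethyl chain. The step drawn here, read from left to right, is a hetero-Diels-Alder reaction of a diene with a heterodienophile.

A chemist quoting one barrier for this step has several correct numbers to choose from, all belonging to the same saddle point. Before I trust any of them, I want to know what each one is a number of. How high is the barrier? In which kind of energy is it quoted? From what starting point is it counted?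

Start with the plain case: the level is ωB97M-V/def2-TZVP//B3LYP-D3(BJ)/def2-SVP in the gas phase, the energies are given in electronic energy and a barrier is counted from the separated molecules, unless something else is named. This step's numbers are for its exo transition state, which lies above the endo one. The saddle point carries a 23.1 kcal/mol barrier above the separated molecules, in electronic energy at ωB97M-V/def2-TZVP//B3LYP-D3(BJ)/def2-SVP in the gas phase.

Now take the kinds of energy one at a time. Zero-point energy is the energy of vibration that a molecule keeps even in its lowest state. With that term the step has a 25.7 kcal/mol barrier above the separated molecules, in electronic energy with zero-point energy at ωB97M-V/def2-TZVP//B3LYP-D3(BJ)/def2-SVP in the gas phase. Enthalpy is the next kind, and here the step shows a 24.6 kcal/mol barrier above the separated molecules, in enthalpy at ωB97M-V/def2-TZVP//B3LYP-D3(BJ)/def2-SVP in the gas phase. Free energy comes after that, with a 40.1 kcal/mol barrier above the separated molecules, in free energy (harmonic, 1 atm) at ωB97M-V/def2-TZVP//B3LYP-D3(BJ)/def2-SVP in the gas phase. A different handling of the low modes brings a 40.7 kcal/mol barrier above the separated molecules, in free energy (low modes after Grimme, 1 atm) at ωB97M-V/def2-TZVP//B3LYP-D3(BJ)/def2-SVP in the gas phase. The standard state is the remaining setting, and it brings a 38.3 kcal/mol barrier above the separated molecules, in free energy (harmonic, 1 M) at ωB97M-V/def2-TZVP//B3LYP-D3(BJ)/def2-SVP in the gas phase. Its counterpart for the low modes is a 38.8 kcal/mol barrier above the separated molecules, in free energy (low modes after Grimme, 1 M) at ωB97M-V/def2-TZVP//B3LYP-D3(BJ)/def2-SVP in the gas phase.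

Up to here the count has started from the separated molecules. The other starting point is the complex that the two molecules form, where the step shows a 23.4 kcal/mol barrier above the complex of the two partners, in electronic energy at ωB97M-V/def2-TZVP//B3LYP-D3(BJ)/def2-SVP in the gas phase. The same starting point also yields a 28.8 kcal/mol barrier above the complex of the two partners, in free energy (harmonic, 1 M) at ωB97M-V/def2-TZVP//B3LYP-D3(BJ)/def2-SVP in the gas phase.

How far apart do the two starting points lie? Counted from the complex of the two partners the barrier in electronic energy at B3LYP-D3(BJ)/def2-SVP in the gas phase is 3.4 kcal/mol higher than counted from the separated molecules. One caution: in a basis of this size each partner borrows the other's basis functions once the two are close, which lowers the complex and the transition state by a few kcal/mol against the separated molecules (basis-set superposition).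

That leaves the question of where the step leads. The step has a reaction energy that comes to -24.1 kcal/mol between the minima at the two ends of the path, in electronic energy at B3LYP-D3(BJ)/def2-SVP in the gas phase. The step shows a reaction energy that comes to -27.8 kcal/mol between the minima at the two ends of the path, in electronic energy at ωB97M-V/def2-TZVP//B3LYP-D3(BJ)/def2-SVP in the gas phase.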